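I start with what is drawn. One molecule is `C=[C:8]=[C:3]=O`, a chain of cumulated double bonds. C3 carries the terminal oxygen. C8 sits next to it and holds a methylene end on its other side. The second molecule is `N#[C:2][CH:5]=O`. C2 is the carbon of the cyano group. C5 is the carbon of the aldehyde group. The two are joined directly.

Now the product, `C=[C:8]([C:3](=O)[C:2]#N)[CH:5]=O`. I compare bond by bond. C3-C2 forms. C8-C5 forms. C5-C2 breaks. C3-C8, drawn double at the start, drops to a single bond. The methylene end stays on C8, and the oxygen stays on C3. In effect C3 and C8 are slipped in between the cyano carbon and the aldehyde carbon.

At the saddle point the reacting atoms C3, C8, C5 and C2 form a ring of four atoms. The geometries of the saddle point and of the minima on both sides were optimised at B3LYP-D3(BJ)/def2-SVP. Every other level is a single point on those geometries.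

What is open? How high is the barrier? How much does its value move when I change the level?

I fix the convention before any energy: barriers are counted from the separated molecules; unless something else is named they are given in electronic energy, in the gas phase, at B3LYP-D3(BJ)/def2-SVP.

I take the shifts before the heights. For one alternative level, going from B3LYP-D3(BJ)/def2-SVP to M06-2X/def2-TZVP//B3LYP-D3(BJ)/def2-SVP, in electronic energy in the gas phase, moves the barrier, counted from the separated molecules, by 0.7 kcal/mol, which counts as about the same. For the other, going from B3LYP-D3(BJ)/def2-SVP to ωB97M-V/def2-TZVP//B3LYP-D3(BJ)/def2-SVP, in electronic energy in the gas phase, moves the barrier, counted from the separated molecules, by 0.6 kcal/mol, which counts as about the same.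

Now the heights, in the same order of levels. The geometry's own level yields a barrier in electronic energy above the separated molecules at B3LYP-D3(BJ)/def2-SVP in the gas phase that comes to 20.5 kcal/mol. Next in the row stands a barrier in electronic energy above the separated molecules at M06-2X/def2-TZVP//B3LYP-D3(BJ)/def2-SVP in the gas phase that comes to 21.3 kcal/mol. The row closes with a barrier in electronic energy above the separated molecules at ωB97M-V/def2-TZVP//B3LYP-D3(BJ)/def2-SVP in the gas phase that comes to 19.9 kcal/mol.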